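The acetoxymethyl member is `CO[c:4]1o[cH:8][cH:9][cH:3]1.CC(=O)OC[CH:2]=[O:5]>>CO[C@@:4]12O[C@@H:8]([CH:9]=[CH:3]1)[C@@H:2](COC(C)=O)[O:5]2`, and the difluoromethyl member is `CO[c:4]1o[cH:8][cH:9][cH:3]1.FC(F)[CH:2]=[O:5]>>CO[C@:4]12O[C@H:8]([CH:9]=[CH:3]1)[C@H:2](C(F)F)[O:5]2`. Taken from left to right as drawn, each of the two reactions is a hetero-Diels-Alder reaction of a diene with a heterodienophile.

The single change between the two reactions is the group on C2: an acetoxymethyl group in the acetoxymethyl member, a difluoromethyl group in the difluoromethyl member. The left-hand side of each holds two separate molecules: a furan ring with a methoxy group on C4 and with C3, C9 and C8 as its other ring carbons, and an aldehyde whose carbon C2 has a double bond to O5. The right-hand side holds one molecule, a bridged bicycle with C4 and C8 as bridgeheads, joined by the ring oxygen, by the pair C3 and C9, and by the pair O5 and C2. Two bonds are new on the right-hand side: C8-C2 forms and C4-O5 forms. No pair of atoms bonded on the left-hand side is parted on the right-hand side. C2-O5 drops to a single bond, as do C8-C9 and C3-C4, and C9-C3 rises to a double bond. On both sides the changed group sits on C2, an atom whose bonds change, and on the right-hand side it stands next to C8 and O5. In the acetoxymethyl member a methylene carbon of the group is bonded to C2, with the ester oxygen on that methylene carbon; in the difluoromethyl member both fluorines stand on the carbon bonded to C2.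

Reaction energies are ranked with their signs, the more negative being the lower, and not ranked at 1.0 kcal/mol or less apart; the same structures, those optimised at B3LYP-D3(BJ)/def2-SVP, are used at both levels; both reaction energies are defined alike: the difference between the separate, relaxed molecules of the two sides, with the left-hand side subtracted; neither the kind of energy nor the medium changes: each number is an electronic reaction energy in the gas phase. The reaction energies at B3LYP/def2-SVP are 2.6 kcal/mol (the acetoxymethyl member) and -2.0 kcal/mol (the difluoromethyl member): a difference of 4.6 kcal/mol, and the difluoromethyl member lies lower. The acetoxymethyl member has a reaction energy of -4.7 kcal/mol at B3LYP-D3(BJ)/def2-SVP, the difluoromethyl member one of -8.4 kcal/mol: the difluoromethyl member is lower in reaction energy by 3.7 kcal/mol. The difference, the difluoromethyl member's reaction energy less the acetoxymethyl member's, is what a formal exchange would cost or give: the difluoromethyl member's reaction forwards together with the acetoxymethyl member's backwards. On going from B3LYP/def2-SVP to B3LYP-D3(BJ)/def2-SVP the reaction energy of the acetoxymethyl member shifts by -7.3 kcal/mol, the one of the difluoromethyl member by -6.4 kcal/mol; with its sign, the difference is -4.6 kcal/mol before and -3.7 kcal/mol after the change, 0.9 kcal/mol apart. In this class, where 1,499 pairs of 1,358 reactions are counted, signs aside, the median is 6.8 kcal/mol for a reaction energy's shift and 0.4 kcal/mol for a difference's change, and 1.3 kcal/mol bounds the change in eight pairs out of ten; of 1,148 pairs with a lower member at B3LYP/def2-SVP, that member is still the lower at B3LYP-D3(BJ)/def2-SVP in 1,013, the other one in 6, and the call is too close in 129; this pair was itself counted for the class. Given a further pair from this class, no correction is applied: the difference at B3LYP/def2-SVP is taken over at B3LYP-D3(BJ)/def2-SVP, and eight times out of ten that misses by 1.3 kcal/mol or less; the lower member stays the lower in 1,013 of 1,148 pairs that can be ranked; for a single reaction energy the median shift is 6.8 kcal/mol: at least twice a difference's 0.4 kcal/mol; the 1.3 kcal/mol reflects how the differences scatter, not how accurate either level is. The rule, applied to this pair, misses by 0.9 kcal/mol, within the 1.3 kcal/mol allowed; and the difluoromethyl member keeps the lower reaction energy from B3LYP/def2-SVP to B3LYP-D3(BJ)/def2-SVP.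

How often such an estimate holds was counted on some computed cases of the class; for further cases it may hold less often.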